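`CO[C:9]1=[C:2](C)[CH2:3][S:4](=O)(=O)[CH2:7]1>>CO[C:9]([C:2](C)=[CH2:3])=[CH2:7].O=[S:4]=O`

`CC(=O)OC[C:9]1=[C:2](C)[CH2:3][S:4](=O)(=O)[CH2:7]1>>CC(=O)OC[C:9]([C:2](C)=[CH2:3])=[CH2:7].O=[S:4]=O`

Taken from left to right as drawn, the one reaction is a cheletropic loss of sulfur dioxide from a 3-sulfolene to a diene and so is the other.

The single change between the two structures is the group on C9: a methoxy group in the methoxy member, an acetoxymethyl group in the acetoxymethyl member. On the left-hand side of each reaction stands one molecule, a five-membered ring of four carbons and one sulfur, with two oxygens on the sulfur and one double bond in the ring. On the right-hand side stand two molecules, an open-chain diene and sulfur dioxide. The diene holds the chain C3, C2, C9, C7; sulfur dioxide holds S4.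

In both members, two bonds break: C3-S4 and C7-S4. No new pair of atoms is bonded on the right-hand side. C3-C2 rises to a double bond and C9-C7 rises to a double bond, while C2-C9 drops to a single bond.

In the methoxy member the group is attached to C9 through its oxygen, in the acetoxymethyl member through its methylene carbon. On the left-hand side C9 is a ring carbon, double-bonded to C2; on the right-hand side it is an inner carbon of the diene, double-bonded to C7. On both sides, then, the group is directly on an atom whose bonds change, and next to C7, an atom of the broken C7-S4 bond.

Reaction energies are ranked with their signs, the more negative being the lower, and not ranked at 1.0 kcal/mol or less apart; gas phase and electronic energy are common to the four reaction energies; the same structures, those optimised at B3LYP-D3(BJ)/def2-SVP, are used at both levels; either member's reaction energy is a difference between the separate, relaxed molecules of the two sides: right-hand side less left-hand side.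

The methoxy member's reaction energy at B3LYP-D3(BJ)/def2-SVP amounts to 5.0 kcal/mol, the acetoxymethyl member's to 11.6 kcal/mol: the methoxy member is lower in reaction energy by 6.6 kcal/mol.

The reaction energies at B3LYP-D3(BJ)/def2-TZVP are 10.8 kcal/mol (the methoxy member) and 14.9 kcal/mol (the acetoxymethyl member): the methoxy member is lower in reaction energy by 4.1 kcal/mol.

The difference, the acetoxymethyl member's reaction energy less the methoxy member's, is what a formal exchange would cost or give: the acetoxymethyl member's reaction forwards together with the methoxy member's backwards.

The step from B3LYP-D3(BJ)/def2-SVP to B3LYP-D3(BJ)/def2-TZVP changes the reaction energy of the methoxy member by +5.8 kcal/mol and that of the acetoxymethyl member by +3.3 kcal/mol; the difference was +6.6 kcal/mol and becomes +4.1 kcal/mol: a change of 2.5 kcal/mol.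

The count for this class covers 397 pairs built from 293 reactions: the median sizes are 4.3 kcal/mol for the shift of a reaction energy and 0.5 kcal/mol for the change of a difference; in eight pairs out of ten the change stays at 1.1 kcal/mol or less; 300 pairs can be ranked at B3LYP-D3(BJ)/def2-SVP, and at B3LYP-D3(BJ)/def2-TZVP the ranking is unchanged in 274, reversed in none and lost, as too close, in 26; that count includes this pair.

Looking ahead to the next pair of this class, no correction is applied: the difference at B3LYP-D3(BJ)/def2-SVP is taken over at B3LYP-D3(BJ)/def2-TZVP, and eight times out of ten that misses by 1.1 kcal/mol or less; the lower member stays the lower in 274 of 300 pairs that can be ranked; one reaction energy alone shifts by 4.3 kcal/mol in the median, at least double the 0.5 kcal/mol of a difference; the counts compare one setting with the other and give no verdict on either level.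

For this pair the rule is off by 2.5 kcal/mol, a miss outside the 1.1 kcal/mol that covers eight pairs in ten; the ranking is the same both times: the methoxy member lies lower at B3LYP-D3(BJ)/def2-SVP and at B3LYP-D3(BJ)/def2-TZVP.

How often such an estimate holds was counted on some computed cases of the class; for further cases it may hold less often.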